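Notes to self: start from the bonds to be made and broken, by atom label, and read them off the reaction as drawn: `FC(F)(F)[C:4]#[N+:2][S-:9].O=S(=O)(c1ccc(Cl)cc1)[C:3]#[N:1]>>O=S(=O)(c1ccc(Cl)cc1)[c:3]1[s:9][n:2][c:4](C(F)(F)F)[n:1]1`. The step drawn here, read from left to right, is a 1,3-dipolar cycloaddition of a nitrile sulfide to a nitrile. The nitrile sulfide is a three-atom chain, C4, N2, S9, with a triple bond between C4 and N2. N2 carries the formal plus charge and S9, at the end of the chain, the formal minus charge. The trifluoromethyl group is on C4. Its partner is a sulfonyl cyanide: C3 is triple-bonded to N1 and single-bonded to the sulfonyl sulfur, which also bears two oxygens and a para-chlorophenyl ring. Two bonds are new on the product side: C4-N1 joins the carbon end of the nitrile sulfide to the cyano nitrogen, and S9-C3 joins its sulfur end to the cyano carbon. No bond is gone outright. C4-N2 and N1-C3 are each drawn triple on the left and double in the ring as I write it out on the right. The product is a neutral thiadiazole, a five-membered ring of one sulfur, two nitrogens and two carbons. Round the ring: S9, N2, C4, N1, C3, then back to S9. In the product, C3 has S9, N1 and the sulfonyl sulfur as neighbours, and C4 has N2, N1 and the trifluoromethyl carbon. Reaction energies are differences between the separate, relaxed molecules of the two sides; the comparison is of electronic energies in the gas phase; only the level of the energy changes: the geometries are those of B3LYP-D3(BJ)/def2-SVP. The reaction energy of this step is -67.8 kcal/mol at B3LYP-D3(BJ)/def2-SVP, -64.8 kcal/mol at B3LYP-D3(BJ)/def2-TZVP; that is a shift of +3.0 kcal/mol. Within the class, over 61 counted steps, the median shift is +3.3 kcal/mol and eight of ten fall between +2.6 kcal/mol and +4.0 kcal/mol; this step is among those counted and lies inside that span. For a further step of this class, the estimate of the reaction energy at B3LYP-D3(BJ)/def2-TZVP is the value at B3LYP-D3(BJ)/def2-SVP plus 3.3 kcal/mol, allowing 0.7 kcal/mol, as far as that span reaches from the median; the margin is on the shift between the two levels alone, not on how accurate either level is. For this step the rule yields -67.8 kcal/mol plus 3.3 kcal/mol, that is -64.5 kcal/mol; the value computed at B3LYP-D3(BJ)/def2-TZVP is -64.8 kcal/mol, a gap of 0.3 kcal/mol, inside the margin.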